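`[BH3-:1][NH3+:4].N#Cc1cccc([CH:9]=[O:6])c1`

H4-O6 and H1-C9 have to be made, and H4-N4 and B1-H1 have to be broken, in `[BH3-:1][NH3+:4].N#Cc1cccc([CH:9]=[O:6])c1>>[BH2:1][NH2:4].N#Cc1cccc([CH2:9][OH:6])c1`: how high is the barrier of this step, and what allowance does a next step of its class need?

As drawn, from left to right, this step is a transfer of two hydrogens from an amine borane to a carbonyl group.

The amine borane `[BH3-:1][NH3+:4]` consists of boron atom B1 and nitrogen atom N4, joined by one bond. B1 bears three hydrogens, H1 among them, and a formal negative charge; N4 bears three hydrogens, H4 among them, and a formal positive charge. The carbonyl partner `N#Cc1cccc([CH:9]=[O:6])c1` is a benzene ring with two substituents, an aldehyde group and a cyano group, on ring carbons separated by one further ring carbon. In the aldehyde group, C9 is joined to the ring, bears one hydrogen and is doubly bonded to O6. None of the bonds of the cyano group changes.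

The two hydrogens that travel stand on neighbouring atoms, and the two atoms that receive them, O6 and C9, are neighbours as well. H4 passes from nitrogen to oxygen: H4-N4 breaks and H4-O6 forms. H1 passes from boron to carbon: B1-H1 breaks and H1-C9 forms. C9-O6 drops to a single bond. In the product `[BH2:1][NH2:4]`, B1 and N4 each bear two hydrogens and, as drawn, no formal charge. In the product `N#Cc1cccc([CH2:9][OH:6])c1`, a hydroxymethyl group replaces the aldehyde group: C9 bears two hydrogens, the former H1 among them, and O6 bears the former H4.

Geometries from B3LYP-D3(BJ)/def2-SVP; on them electronic energies in the gas phase, barriers from the complex of the two partners. A complex of the two molecules lies 12.3 kcal/mol below them at B3LYP-D3(BJ)/def2-SVP, and the saddle point 0.2 kcal/mol below them: counted from the separated molecules the barrier would be negative, so the barriers here count from the complex. Keep basis-set superposition in mind: with a double-zeta basis, partners that sit close use each other's basis functions, so the complex and the saddle point both come out a few kcal/mol too low relative to the separated molecules. This step's barrier reads 12.1 kcal/mol at B3LYP-D3(BJ)/def2-SVP and 14.9 kcal/mol at ωB97M-V/def2-TZVP, a move by +2.8 kcal/mol. The class's own record, 155 steps computed alike: a median move of +3.4 kcal/mol, eight of ten from +2.4 kcal/mol to +4.3 kcal/mol: this step lies inside that span. Add the class's median to a barrier at B3LYP-D3(BJ)/def2-SVP: in eight of ten or more of these steps the sum lay within 1.0 kcal/mol of the barrier at ωB97M-V/def2-TZVP; on a next step of the class allow for as much. For this step the sum is 15.5 kcal/mol and the barrier at ωB97M-V/def2-TZVP 14.9 kcal/mol: 0.6 kcal/mol apart, within the allowance; taken as it is, the barrier at B3LYP-D3(BJ)/def2-SVP misses that at ωB97M-V/def2-TZVP by 2.8 kcal/mol; this step is one of the 155 steps counted.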